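What happens to the bonds in `C1CO[B:6]([CH2:3][CH:9]=[CH2:2])O1.c1coc([CH:5]=[O:4])n1>>c1coc([C@H:5]([CH2:2][CH:9]=[CH2:3])[O:4][B:6]2OCCO2)n1`, and how high is the barrier of this step?

Two bonds have to be made, C2-C5 and B6-O4, and one has to be broken, C3-B6. The step drawn here, read from left to right, is an allylboration of an aldehyde. Start with the boron molecule, `[CH2:2]=[CH:9][CH2:3][B:6]1OCCO1`. Its B6 stands in a five-membered ring made of B6, two oxygen atoms and two methylene carbons, and these two ring oxygens stay on B6 in the product. B6 carries one further substituent, an allyl group, attached through its methylene carbon C3. C3 is bonded to C9, which bears one hydrogen, and C9 is double-bonded to the terminal methylene carbon C2. The partner, `[O:4]=[CH:5]c1ncco1`, is an oxazole aldehyde: a five-membered ring holding one oxygen and one nitrogen, with the aldehyde group on the ring carbon that stands between those two heteroatoms. The aldehyde carbon C5 bears one hydrogen and that ring carbon, and it is double-bonded to O4.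

The carbon that joins C5 is C2, the terminal end of the allyl group, and not C3, the carbon that held boron. In the same step C9-C3 rises to a double bond, C2-C9 drops to a single bond, and O4-C5 drops to a single bond. At the saddle point the reacting atoms C2, C9, C3, B6, O4 and C5 form a ring of six atoms, in a boat shape. The product, `[CH2:3]=[CH:9][CH2:2][C@H:5]([O:4][B:6]1OCCO1)c1ncco1`, has C5 as a stereocentre bearing hydrogen, the oxazole ring, O4 and C2; B6 now bears O4 and its two ring oxygens, and C3 is the terminal methylene of a new alkene with C9.

Electronic energies in the gas phase, barriers from the separated molecules; both levels on geometries from B3LYP-D3(BJ)/def2-SVP. At B3LYP-D3(BJ)/def2-SVP this step's barrier is 4.1 kcal/mol, at ωB97M-V/def2-TZVP 11.0 kcal/mol: a move by +6.9 kcal/mol. Its class, 70 steps computed alike, has a median of +7.0 kcal/mol for that change, with eight of ten from +5.5 kcal/mol to +8.9 kcal/mol: this step lies inside that span. In eight of ten or more of these steps the class's median, added to the barrier at B3LYP-D3(BJ)/def2-SVP, gave the barrier at ωB97M-V/def2-TZVP to within 1.9 kcal/mol: on a next step of the class computed alike allow for that much. On this step itself 4.1 kcal/mol with the median added gives 11.1 kcal/mol, 0.1 kcal/mol from the 11.0 kcal/mol at ωB97M-V/def2-TZVP: within that allowance; without the median added the miss is 6.9 kcal/mol; this step is itself among the 70 steps counted.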